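How high is the barrier for `C/[CH:2]=[CH:7]/[CH2:9][CH2:8]/[CH:4]=[CH:3]/c1cc(F)cc(F)c1>>C[C@H:2]([CH:7]=[CH2:9])[C@H:3](c1cc(F)cc(F)c1)[CH:4]=[CH2:8]`, and what does its transition state look like?

The forecaster thought the step would run uphill. To see where that thought comes from, read the drawing with me. In the reactant, C2 and C7 share a double bond, and so do C3 and C4. C2 carries the methyl group, C3 carries the difluorophenyl ring, and C9 and C8 are the two methylene carbons between the alkenes. Across the arrow, C2-C3 forms and C9-C8 breaks. C7-C9 and C8-C4 each rise to a double bond, and C2-C7 and C4-C3 each drop to a single bond.

As drawn, from left to right, this step is a Cope rearrangement.

Now follow the forecaster's reasoning, one step at a time. The forecaster reasoned that the product would lose both the conjugation with the ring and the substitution on its alkenes. It argued that this loss should push the barrier above that of an unsubstituted diene. The forecaster expected the methyl and the aryl group to stabilise allyl-type delocalisation at the joining ends. That delocalisation should favour long partial bonds over a tight structure. The forecaster expected C2-C3 to be long because the aryl-bearing end should delocalise well. It reasoned that C9-C8 would be similar but slightly shorter, with no substituent on C8 or C9. The forecaster concluded that two comparable partial bonds would mean a central transition state.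

Let us leave the forecast there and take up the calculation, starting with the energies. First you need to know how they are counted: here the level is M06-2X/def2-TZVP//B3LYP-D3(BJ)/def2-SVP in the gas phase, energies are told in electronic energy and a barrier is measured from the reactant at its lowest located minimum, save where something else is named. For the step as a whole, the calculation arrives at a reaction energy that comes to 6.4 kcal/mol in electronic energy between the reactant and the product, each at its lowest located minimum at M06-2X/def2-TZVP//B3LYP-D3(BJ)/def2-SVP in the gas phase. Now your first question, the height of the climb, across the functionals: the barrier in electronic energy above the reactant at its lowest located minimum in the gas phase, always with the saddle point and the minima on both sides as optimised at B3LYP-D3(BJ)/def2-SVP, comes to 33.7 kcal/mol at B3LYP-D3(BJ)/def2-SVP, 33.1 kcal/mol at B3LYP-D3(BJ)/def2-TZVP, 40.7 kcal/mol at ωB97X-D/def2-SVP, 40.3 kcal/mol at ωB97X-D/def2-TZVP and 37.6 kcal/mol at M06-2X/def2-TZVP. The blind forecast of 35.0 kcal/mol for the barrier in electronic energy above the reactant at its lowest located minimum at M06-2X/def2-TZVP//B3LYP-D3(BJ)/def2-SVP in the gas phase came out 2.6 kcal/mol too low.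

Next, the geometry. At the saddle point the six reacting atoms lie roughly as in the chair form of cyclohexane. Along the path the bonds change in one stage. Take the bond that breaks, which begins with C9-C8 at 1.55 Å at the reactant end of the path. The optimised saddle point has C9-C8 at 2.26 Å at the transition state; the forecast of 2.04 Å for C9-C8 came out 0.22 Å too short. Then take the bond that forms, which ends with C2-C3 at 1.56 Å at the product end of the path. At the saddle point the calculation has C2-C3 at 2.17 Å at the transition state; the forecast of 2.12 Å for C2-C3 came out 0.05 Å too short, which counts as a hit. Set side by side, C2-C3 at the transition state, 2.17 Å, is shorter than C9-C8, 2.26 Å. The forecaster's guess that C9-C8 would be the shorter of the two does not hold.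

Lengths are only one way to look at a saddle point, so let us also count electrons between the atoms. Bond orders are Wiberg bond orders in the IAO basis and charges are IAO charges, at B3LYP-D3(BJ)/def2-SVP. The two bonds we just measured stand at a bond order of 0.42 for C2-C3 at the transition state and a bond order of 0.34 for C9-C8. Their neighbours on the outer side of the ring show a bond order of 1.53 for C7-C9 and a bond order of 1.55 for C8-C4. The former double bonds show a bond order of 1.38 for C2-C7 and a bond order of 1.34 for C4-C3.

That leaves your second question, the look of the transition state, and here progress along the path is the useful measure. C2-C3 has made 44% of its change in bond order, and C9-C8 has made 65% of its change in bond order. On average the two forming and breaking bonds stand at 55% of their change in bond order, and the calculation reports a synchronicity of 0.81 at the transition state. The blind forecast that the transition state would be central holds: the saddle point is central.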